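Look at the two reactants as drawn before anything else. The hydrogen member is `[H]/N=[C:9](/C)[CH:8]=[C:7]=[CH:2]C` and the methyl member is `[H]/N=[C:9](/C)[CH:8]=[C:7]=[C:2](C)C`. In both, C9 is the imine carbon and carries a methyl group and the nitrogen. It is bonded to C8, one terminus of the allene; C7 is the central allene carbon and C2 the other terminus. What sits on C2? A methyl group and a hydrogen in the one case, two methyl groups in the other. That is the one change.

Now set the products beside them: `[H]/N=[C:9](/C)[CH:2](C)[C:7]#[CH:8]` and `[H]/N=[C:9](/C)[C:2](C)(C)[C:7]#[CH:8]`. C9-C2 forms and C9-C8 breaks. The drawn double bond between C8 and C7 has become a triple bond, and the one between C2 and C7 a single bond. The four reacting atoms make a ring of four at the saddle point. Where does the varied group stand, then? Directly on C2, an atom that gains a bond.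

What would you expect from that? The forecaster reasoned that a second methyl group on C2 might stabilise radical or electron-deficient character there, which would help the methyl member. Against this, the forecaster argued that the imine carbon would have to build a quaternary centre in a tight four-centre arrangement. It reasoned further that the extra methyl group should stabilise the allene reactant more than the bridged transition state. The forecaster judged that these last two effects would outweigh the first.

You need a convention before any energy: energies are given in electronic energy at B3LYP-D3/TZVP in the gas phase, unless something else is named, and a barrier is counted from the reactant as the data set optimised it on its own. The energies are the RGD1 data set's own, at B3LYP-D3/TZVP; the set assigned each saddle point to its reaction with a trained classifier and reports no path followed from any of them at a DFT level; bond orders and charges are ours, at B3LYP-D3(BJ)/def2-SVP on the data set's geometries. On the two barriers, the calculation gives that the barrier in electronic energy at B3LYP-D3/TZVP in the gas phase (above the reactant as the data set optimised it on its own) of the methyl member and that of the hydrogen member lie 1.0 kcal/mol apart, which counts as about the same. On the two barriers side by side: the blind forecast that the hydrogen member would have the lower barrier does not hold: the barrier in electronic energy at B3LYP-D3/TZVP in the gas phase (above the reactant as the data set optimised it on its own) for the hydrogen member, 82.0 kcal/mol, and that for the methyl member, 83.0 kcal/mol, are about the same.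

Now the saddle points themselves. The methyl group stands on C2. The bond to ask about is C9-C2, set against C9-C8. For the hydrogen member the calculation gives that C9-C2 at the transition state of the hydrogen member, 2.23 Å, is longer than C9-C8, 2.18 Å. For the methyl member it gives that C9-C2 at the transition state of the methyl member, 2.24 Å, is longer than C9-C8, 2.17 Å.

How far has each bond changed? A word on the measure: by bond order is meant the Wiberg bond order in the IAO basis, at B3LYP-D3(BJ)/def2-SVP on the data set's geometries. The calculation finds that at the transition state of the hydrogen member, C9-C8 is further along than C9-C2, and that at the transition state of the methyl member, C9-C2 is less advanced than C9-C8. Placing the saddle point between the two sides, the transition state is central in both members. Side by side, the two members are about the same in the C9-C2 distance, the C9-C8 distance, the mean share of their change in bond order that the two forming and breaking bonds have made and the synchronicity, all at the transition state.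

What differs, then? Look at the product side, where the calculation gives that the reaction energy in electronic energy at B3LYP-D3/TZVP in the gas phase (between the molecules of the two sides, each as the data set optimised it on its own) for the methyl member, 12.6 kcal/mol, is higher than that for the hydrogen member, 9.6 kcal/mol.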